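What can be read off before any energy is asked for? In `C/[CH:3]=[N+:8](/C)[O-:7].CN(C)C(=O)[C:6]#[N:4]>>CN(C)C(=O)[C:6]1=[N:4][C@H:3](C)[N:8](C)[O:7]1`, C3 carries a methyl group and a hydrogen and is doubly bonded to N8. N8 carries a methyl group of its own and O7, with a formal positive charge on N8 and a formal negative charge on O7. C6 carries the dimethylamide group through its carbonyl carbon and is triply bonded to N4, which bears no substituent.

The step drawn here, read from left to right, is a 1,3-dipolar cycloaddition of a nitrone to a nitrile.

Two bonds form, C3-N4 and O7-C6. C3-N8 drops to a single bond, and N4-C6 drops to a double bond. The drawn product holds a ring of five atoms.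

The drawing stops there. How high is the saddle point between these two molecules? And when somebody quotes "the barrier", what exactly has to be known about that number: which kind of energy, and which level? Does one figure serve, or several?

A number is worth nothing until its conditions are stated. What follows is electronic energy at ωB97M-V/def2-TZVP on geometries from B3LYP-D3(BJ)/def2-SVP in the gas phase wherever nothing else is named, with each barrier counted from the separated molecules. For this saddle point, the calculation gives a barrier of 10.2 kcal/mol in electronic energy above the separated molecules at ωB97M-V/def2-TZVP//B3LYP-D3(BJ)/def2-SVP in the gas phase.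

Is bare electronic energy the right quantity to quote? The sceptic asks what each further term does to it. With the zero-point term included, the step shows a barrier of 11.8 kcal/mol in electronic energy with zero-point energy above the separated molecules at ωB97M-V/def2-TZVP//B3LYP-D3(BJ)/def2-SVP in the gas phase. Enthalpy is the next kind, and the computed value is a barrier of 11.1 kcal/mol in enthalpy above the separated molecules at ωB97M-V/def2-TZVP//B3LYP-D3(BJ)/def2-SVP in the gas phase.

Free energy raises two further questions: how the vibrations are treated, and which standard state applies. With harmonic vibrations, the step comes out at a barrier of 24.9 kcal/mol in free energy (harmonic, 1 atm) above the separated molecules at ωB97M-V/def2-TZVP//B3LYP-D3(BJ)/def2-SVP in the gas phase. On the other standard state, the same treatment gives a barrier of 23.1 kcal/mol in free energy (harmonic, 1 M) above the separated molecules at ωB97M-V/def2-TZVP//B3LYP-D3(BJ)/def2-SVP in the gas phase.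

The treatment of low modes after Grimme places each vibration's entropy between that of a harmonic oscillator and that of a free rotor, the softer vibration lying closer to the rotor, while zero-point energy and enthalpy stay harmonic. Treated that way, the step comes out at a barrier of 25.6 kcal/mol in free energy (low modes after Grimme, 1 atm) above the separated molecules at ωB97M-V/def2-TZVP//B3LYP-D3(BJ)/def2-SVP in the gas phase. The other standard state gives a barrier of 23.8 kcal/mol in free energy (low modes after Grimme, 1 M) above the separated molecules at ωB97M-V/def2-TZVP//B3LYP-D3(BJ)/def2-SVP in the gas phase.

What remains open once the geometries are held fixed? The level of theory applied to them.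

The barrier in electronic energy above the separated molecules in the gas phase, always with the saddle point and the minima on both sides as optimised at B3LYP-D3(BJ)/def2-SVP, comes to 7.0 kcal/mol at B3LYP-D3(BJ)/def2-SVP, 12.1 kcal/mol at B3LYP-D3(BJ)/def2-TZVP, 11.7 kcal/mol at M06-2X/def2-TZVP, 13.5 kcal/mol at ωB97X-D/def2-TZVP and 10.2 kcal/mol at ωB97M-V/def2-TZVP.

How far does each stand from the geometry's own level? For the first of them, going from B3LYP-D3(BJ)/def2-SVP to B3LYP-D3(BJ)/def2-TZVP//B3LYP-D3(BJ)/def2-SVP, in electronic energy in the gas phase, raises the barrier, counted from the separated molecules, by 5.1 kcal/mol. For the second, going from B3LYP-D3(BJ)/def2-SVP to M06-2X/def2-TZVP//B3LYP-D3(BJ)/def2-SVP, in electronic energy in the gas phase, raises the barrier, counted from the separated molecules, by 4.7 kcal/mol. For the third, going from B3LYP-D3(BJ)/def2-SVP to ωB97X-D/def2-TZVP//B3LYP-D3(BJ)/def2-SVP, in electronic energy in the gas phase, raises the barrier, counted from the separated molecules, by 6.5 kcal/mol.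

Where does the step lead?

The path shows a reaction energy in electronic energy between the minima at the two ends of the path at B3LYP-D3(BJ)/def2-SVP in the gas phase that comes to -11.3 kcal/mol.

The step has a reaction energy in electronic energy between the minima at the two ends of the path at ωB97M-V/def2-TZVP//B3LYP-D3(BJ)/def2-SVP in the gas phase that comes to -15.3 kcal/mol.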